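The bonds to be made in `Clc1cccc([N:1]=[N+:3]=[N-:8])c1.FC(F)(F)C[C:2]#[CH:5]>>FC(F)(F)C[c:2]1[n:8][n:3][n:1](-c2cccc(Cl)c2)[cH:5]1` are N1-C5 and N8-C2, and both are new. N1 is the azide nitrogen that carries the chlorophenyl ring, N8 is the terminal nitrogen of the azide, and N3 stands between them. C5 is the alkyne end that carries hydrogen, and C2 is the alkyne carbon that carries the methylene and, through it, the trifluoromethyl group. The drawing shows no bond that is lost outright: N3-N8 and C5-C2 both stay in place as ring bonds, though the computed order of N3-N8 goes down along the path, and so does that of C5-C2. The product holds a five-membered ring with three nitrogens in a row and two carbons.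

The step drawn here, read from left to right, is a 1,3-dipolar cycloaddition of an azide to an alkyne.

A chemist planning this reaction wants one number for the climb, and that raises questions. How high is the barrier? From which starting point is it counted? How far does the figure move when the method for the energies changes, and how far when a solvent model takes the place of the gas phase?

A word on the terms of the count: unless something else is named, an energy here is an electronic energy at ωB97M-V/def2-TZVP on geometries from B3LYP-D3(BJ)/def2-SVP in the gas phase and a barrier is counted from the separated molecules. On that footing the calculation gives a barrier of 19.4 kcal/mol in electronic energy above the separated molecules at ωB97M-V/def2-TZVP//B3LYP-D3(BJ)/def2-SVP in the gas phase.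

Azide and alkyne can also sit together as a complex, and that complex is a second place to start counting. Counted that way, the same saddle point carries a barrier of 23.1 kcal/mol in electronic energy above the complex of the two partners at ωB97M-V/def2-TZVP//B3LYP-D3(BJ)/def2-SVP in the gas phase. How far apart do the two starting points lie with the method and basis set that made the geometries? Counted from the complex of the two partners the barrier in electronic energy at B3LYP-D3(BJ)/def2-SVP in the gas phase is 5.4 kcal/mol higher than counted from the separated molecules. The depth of the complex is no sharp number here: in a double-zeta basis close partners borrow each other's basis functions, and that lowers both the complex and the transition state by a few kcal/mol against the separated molecules.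

Now leave the structures alone and change only the method used for the energies. Side by side, the barrier in electronic energy above the separated molecules in the gas phase, always with the saddle point and the minima on both sides as optimised at B3LYP-D3(BJ)/def2-SVP, comes to 13.6 kcal/mol at B3LYP-D3(BJ)/def2-SVP, 17.0 kcal/mol at B3LYP-D3(BJ)/def2-TZVP, 19.5 kcal/mol at M06-2X/6-311+G(d,p), 16.4 kcal/mol at PBE0-D3(BJ)/def2-TZVP and 19.4 kcal/mol at ωB97M-V/def2-TZVP. Take the geometry's own method as the reference and go through the others one at a time. From B3LYP-D3(BJ)/def2-SVP to B3LYP-D3(BJ)/def2-TZVP//B3LYP-D3(BJ)/def2-SVP the barrier, counted from the separated molecules, rises by 3.4 kcal/mol; both barriers are in electronic energy in the gas phase. Next, from B3LYP-D3(BJ)/def2-SVP to PBE0-D3(BJ)/def2-TZVP//B3LYP-D3(BJ)/def2-SVP the barrier, counted from the separated molecules, rises by 2.8 kcal/mol; both barriers are in electronic energy in the gas phase. And for the third, from B3LYP-D3(BJ)/def2-SVP to M06-2X/6-311+G(d,p)//B3LYP-D3(BJ)/def2-SVP the barrier, counted from the separated molecules, rises by 5.9 kcal/mol; both barriers are in electronic energy in the gas phase.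

The solvent models come last. At B3LYP-D3(BJ)/def2-SVP, in electronic energy, a conductor-like polarizable continuum model of acetonitrile in place of the gas phase raises the barrier, counted from the separated molecules, by 1.8 kcal/mol. Then, at B3LYP-D3(BJ)/def2-SVP, in electronic energy, the SMD (solvation model based on density) continuum model of acetonitrile in place of the gas phase moves the barrier, counted from the separated molecules, by 0.7 kcal/mol: the two values count as about the same. For the other solvent on hand, at B3LYP-D3(BJ)/def2-SVP, in electronic energy, the SMD (solvation model based on density) continuum model of toluene in place of the gas phase moves the barrier, counted from the separated molecules, by 0.2 kcal/mol: the two values count as about the same.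

What remains is where the step leads, and that is the closed ring of `FC(F)(F)Cc1cn(-c2cccc(Cl)c2)nn1`. The step has a -67.8 kcal/mol reaction energy in electronic energy between the minima at the two ends of the path at B3LYP-D3(BJ)/def2-SVP in the gas phase. The path shows a -69.6 kcal/mol reaction energy in electronic energy between the minima at the two ends of the path at ωB97M-V/def2-TZVP//B3LYP-D3(BJ)/def2-SVP in the gas phase.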